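Notes on one elimination, starting from the drawing: `C[CH:8](C)[C:5]1([N+:7](C)(C)[O-:1])CCC1>>C[C:8](C)=[C:5]1CCC1.C[N:7](C)[OH:1]`. The drawn reactant holds a four-membered carbon ring. C5 is one of its carbons, and it carries two groups outside the ring. One is N7, formally positive, with two methyl groups and the formally negative O1. The other is C8, the central carbon of an isopropyl group, with two methyl groups and H8. So H8 sits on the carbon next to C5, and O1 sits on the nitrogen attached to C5.

Now the bond changes on the way to the right-hand side. H8-O1 forms, H8-C8 breaks and C5-N7 breaks. C8-C5 rises to a double bond, and the ring stays whole in the drawn product. N7 leaves with its two methyl groups and with O1, which now carries the former H8.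

As drawn, from left to right, this step is a Cope elimination.

The saddle point and the minima on both sides were optimised at B3LYP-D3(BJ)/def2-SVP, and every other level here is a single point on those geometries. For the energies, the level is B3LYP-D3(BJ)/def2-SVP in the gas phase, the energies are given in electronic energy and a barrier is counted from the reactant at its lowest located minimum, unless something else is named. Three questions to keep in front of me. How high is the saddle point at the geometry's own level? What does each other level give for this same saddle point? And what is the reaction energy at each level?

Start with the geometry's own level, which has a 16.6 kcal/mol barrier at B3LYP-D3(BJ)/def2-SVP in the gas phase, in electronic energy, above the reactant at its lowest located minimum. On the same geometries, with the dispersion term taken out, the calculation shows a 14.7 kcal/mol barrier at B3LYP/def2-SVP//B3LYP-D3(BJ)/def2-SVP in the gas phase, in electronic energy, above the reactant at its lowest located minimum. Then the basis set changes, and the calculation has an 18.4 kcal/mol barrier at B3LYP-D3(BJ)/def2-TZVP//B3LYP-D3(BJ)/def2-SVP in the gas phase, in electronic energy, above the reactant at its lowest located minimum. A second functional on that basis set brings a 20.9 kcal/mol barrier at PBE0-D3(BJ)/def2-TZVP//B3LYP-D3(BJ)/def2-SVP in the gas phase, in electronic energy, above the reactant at its lowest located minimum. A third functional on that basis set comes out at a 27.0 kcal/mol barrier at ωB97M-V/def2-TZVP//B3LYP-D3(BJ)/def2-SVP in the gas phase, in electronic energy, above the reactant at its lowest located minimum. The last level differs in functional and basis set alike, and it stands at a 24.7 kcal/mol barrier at ωB97X-D/6-311+G(d,p)//B3LYP-D3(BJ)/def2-SVP in the gas phase, in electronic energy, above the reactant at its lowest located minimum.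

Now the two ends of the step, in the same order of levels. The geometry's own level has a 0.2 kcal/mol reaction energy at B3LYP-D3(BJ)/def2-SVP in the gas phase, in electronic energy, between the separate, relaxed molecules of the two sides. On the same geometries, with the dispersion term taken out, the calculation shows a -11.6 kcal/mol reaction energy at B3LYP/def2-SVP//B3LYP-D3(BJ)/def2-SVP in the gas phase, in electronic energy, between the separate, relaxed molecules of the two sides. The change of basis set brings a -3.6 kcal/mol reaction energy at B3LYP-D3(BJ)/def2-TZVP//B3LYP-D3(BJ)/def2-SVP in the gas phase, in electronic energy, between the separate, relaxed molecules of the two sides. The second functional comes out at a 1.0 kcal/mol reaction energy at PBE0-D3(BJ)/def2-TZVP//B3LYP-D3(BJ)/def2-SVP in the gas phase, in electronic energy, between the separate, relaxed molecules of the two sides. The third has a 1.3 kcal/mol reaction energy at ωB97M-V/def2-TZVP//B3LYP-D3(BJ)/def2-SVP in the gas phase, in electronic energy, between the separate, relaxed molecules of the two sides. The last level stands at a 1.7 kcal/mol reaction energy at ωB97X-D/6-311+G(d,p)//B3LYP-D3(BJ)/def2-SVP in the gas phase, in electronic energy, between the separate, relaxed molecules of the two sides.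

Then the shifts of the barrier against the geometry's own level, same order again. For the dispersion term, at B3LYP-D3(BJ)/def2-SVP, in electronic energy, the D3(BJ) dispersion term raises the barrier, counted from the reactant at its lowest located minimum, by 1.9 kcal/mol. For the basis set, in electronic energy in the gas phase, the change from B3LYP-D3(BJ)/def2-SVP to B3LYP-D3(BJ)/def2-TZVP//B3LYP-D3(BJ)/def2-SVP raises the barrier, counted from the reactant at its lowest located minimum, by 1.8 kcal/mol. For the second functional, in electronic energy in the gas phase, the change from B3LYP-D3(BJ)/def2-SVP to PBE0-D3(BJ)/def2-TZVP//B3LYP-D3(BJ)/def2-SVP raises the barrier, counted from the reactant at its lowest located minimum, by 4.3 kcal/mol. For the third, in electronic energy in the gas phase, the change from B3LYP-D3(BJ)/def2-SVP to ωB97M-V/def2-TZVP//B3LYP-D3(BJ)/def2-SVP raises the barrier, counted from the reactant at its lowest located minimum, by 10.4 kcal/mol. And for the last level, in electronic energy in the gas phase, the change from B3LYP-D3(BJ)/def2-SVP to ωB97X-D/6-311+G(d,p)//B3LYP-D3(BJ)/def2-SVP raises the barrier, counted from the reactant at its lowest located minimum, by 8.1 kcal/mol.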